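`CC(=O)O[C:3]([CH:8]=[CH2:6])=[CH2:7].N#C/[CH:4]=[CH:5]/Cl`

Look at the ring of six reacting atoms: C3, C8, C6, C5, C4 and C7. Four of them come from the diene `[CH2:6]=[CH:8][C:3](=[CH2:7])OC(C)=O`, which carries an acetoxy group on C3, and two from the alkene `N#C/[CH:4]=[CH:5]/Cl`, where C4 bears the cyano group and C5 the chlorine. What has to happen for `CC(=O)O[C:3]1=[CH:8][CH2:6][C@@H:5](Cl)[C@H:4](C#N)[CH2:7]1` to appear? Two bonds form: C6-C5 closes and C7-C4 closes. Inside the diene, C6-C8 drops to a single bond and C3-C7 drops to a single bond, while C8-C3 rises to a double bond. In the alkene, C5-C4 drops to a single bond. The saddle point that was located is the endo one.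

Now you ask how high the barrier is, and at once a second question comes up: counted from where, and with which method? Let us fix a convention: unless something else is named, an energy here is an electronic energy at ωB97M-V/def2-TZVP on geometries from B3LYP-D3(BJ)/def2-SVP in the gas phase, and a barrier is counted from the separated molecules. With that settled, the climb to the saddle point is a 20.5 kcal/mol barrier in electronic energy above the separated molecules at ωB97M-V/def2-TZVP//B3LYP-D3(BJ)/def2-SVP in the gas phase.

Is that the one number you may quote? Take the starting point of the count. Two molecules that meet can settle into a complex on the way to the saddle point, and you may count from there. For the same saddle point you then have a 28.4 kcal/mol barrier in electronic energy above the complex of the two partners at ωB97M-V/def2-TZVP//B3LYP-D3(BJ)/def2-SVP in the gas phase.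

What about the method? Keep every geometry as it is and change only the level at which the energy is evaluated. Side by side, the barrier in electronic energy above the separated molecules in the gas phase, always with the saddle point and the minima on both sides as optimised at B3LYP-D3(BJ)/def2-SVP, comes to 13.4 kcal/mol at B3LYP-D3(BJ)/def2-SVP, 12.8 kcal/mol at B3LYP-D3(BJ)/6-31G(d), 17.6 kcal/mol at B3LYP-D3(BJ)/def2-TZVP, 20.1 kcal/mol at M06-2X/def2-TZVP and 20.5 kcal/mol at ωB97M-V/def2-TZVP. Take the shifts against the geometry's own level one at a time. For the other small basis, in electronic energy in the gas phase, the change from B3LYP-D3(BJ)/def2-SVP to B3LYP-D3(BJ)/6-31G(d)//B3LYP-D3(BJ)/def2-SVP moves the barrier, counted from the separated molecules, by 0.6 kcal/mol, which counts as about the same. With the same functional, in electronic energy in the gas phase, the change from B3LYP-D3(BJ)/def2-SVP to B3LYP-D3(BJ)/def2-TZVP//B3LYP-D3(BJ)/def2-SVP raises the barrier, counted from the separated molecules, by 4.1 kcal/mol. With another functional, in electronic energy in the gas phase, the change from B3LYP-D3(BJ)/def2-SVP to M06-2X/def2-TZVP//B3LYP-D3(BJ)/def2-SVP raises the barrier, counted from the separated molecules, by 6.7 kcal/mol.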